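Looking at `C=[C:5]([O:9]O)[CH2:1][C:3](=O)O` beside `C=[C:5]=[CH2:1]` and `O=[C:3](O)[O:9]O`, the forecaster thought at once of a four-membered arrangement of C1, C3, O9 and C5, and it reasoned that such a tight ring should give poor orbital overlap. We can put the given bond changes on the board ourselves. C3-O9 forms. C1-C3 breaks. C5-O9 breaks. C1-C5 rises to a double bond, the second one of the cumulated product.

Let us retell how the forecaster went on. The forecaster reasoned that a strong vinylic carbon-oxygen bond and a carbon-carbon single bond would both have to be given up. It reasoned that the two products would be energy-rich and should pay back little. The forecaster thought the carboxyl carbon could take up a lone pair of O9, and it thought that this would help somewhat. The forecaster judged O9 to be a weak nucleophile because of the oxygen next to it. It expected the methylene group on C1 to have to twist as the cumulated diene develops. From all this the forecaster expected a very high barrier.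

On the look of the transition state, the forecaster argued from the costly products that the saddle point should lie toward the product side. Both breaking bonds were expected to be strongly stretched. The forecaster pictured the migrating carboxyl carbon as sitting between its two partners at long distances, and it expected C5 to take on cation-like or allene-like character.

The RGD1 data set gives the saddle point and the energies: electronic energies at B3LYP-D3/TZVP in the gas phase, each side as the set optimised it, each molecule on its own. Ours, on the set's geometries, are the bond orders (Wiberg, IAO basis) and the IAO charges, at B3LYP-D3(BJ)/def2-SVP. The set assigned the saddle point to this reaction with a trained classifier, and it reports no path followed from it at a DFT level.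

Now we go round the ring of four atoms, bond by bond. For the carbon-carbon bond that breaks, the optimised saddle point has C1-C3 measuring 1.89 Å at the transition state. The forecast of 2.10 Å for C1-C3 is 0.21 Å longer than the calculated value. Next on the board is the vinylic carbon-oxygen bond, and here we find C5-O9 measuring 1.99 Å. On this distance, the forecast of 1.95 Å for C5-O9 is 0.04 Å shorter than the calculated value and counts as a hit. The new bond closes the ring, with C3-O9 measuring 1.56 Å.

How far has each bond come? The bond orders speak to that: C3-O9 has made 70% of its change in bond order, and C5-O9 has made 70% of its change in bond order. For the carbon-carbon bond, C1-C3 has made 51% of its change in bond order. Beside these three we write a bond order of 1.36 for C1-C5. Averaging is the next line on the board: the three forming and breaking bonds have made 64% of their change in bond order on average. As to where the saddle point lies between the two sides, the blind forecast that the transition state would be late holds: this is a late transition state.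

That leaves the energies. Between the two sides the calculation gives a reaction energy of 31.1 kcal/mol. For the way back we note a 45.2 kcal/mol reverse barrier above the separate products. In the forward direction we arrive at a barrier above the reactant that comes to 76.3 kcal/mol. The blind forecast of 85.0 kcal/mol for the barrier lies 8.7 kcal/mol over the calculated value.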